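Read the two ends of `[H]/[N:4]=[N:5]/[CH:7](C)[CH:9]=O>>C/[CH:7]=[N:5]/[NH:4][CH:9]=O` group by group. On the left, N4 and N5 are joined by a double bond. N4 is the outer end of this nitrogen pair and carries one hydrogen. N5 carries C7, a saturated carbon whose other three partners are one hydrogen, a methyl group and the aldehyde carbon C9. C9 carries its own hydrogen and a double-bonded oxygen, which together with C9 make up a formyl group. The reactant is therefore propanal with a diazene unit on its middle carbon: an aldehyde group and a nitrogen-nitrogen double bond flank the same carbon, C7. The step in question turns this aldehyde into a hydrazone. By its class are meant the steps of two public data sets, computed anew, that share its pattern of bonds formed, broken and changed in order between the same elements.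

The formyl group changes its point of attachment, from carbon to nitrogen, and it crosses N5 to do so. C7-C9 breaks, and this takes the formyl group off C7. C9-N4 forms as the new bond to that group. The other two changes lie in the chain between these ends: C7-N5 rises to a double bond, and N5-N4 drops to a single bond. At the saddle point, the reacting atoms C7, N5, N4 and C9 form a ring of four atoms. The product is the hydrazone of acetaldehyde: C7 now bears the methyl group and its hydrogen and is double-bonded to N5, while N4 bears its hydrogen and the formyl group.

Geometries from B3LYP-D3(BJ)/def2-SVP; on them electronic energies in the gas phase, barriers from the minimum at the reactant end of the path. This step's barrier reads 50.1 kcal/mol at B3LYP/def2-SVP and 50.7 kcal/mol at B3LYP-D3(BJ)/def2-SVP, a move by +0.6 kcal/mol. Eight of ten of the 30 steps of its class computed alike show a move between -1.1 kcal/mol and +0.3 kcal/mol, with a median of -0.5 kcal/mol: this step lies over the upper end of that span. The class's median move, -0.5 kcal/mol, is small: what counts on a next step of this class computed alike is the allowance: the barrier at B3LYP/def2-SVP with the median added came within 0.8 kcal/mol of the barrier at B3LYP-D3(BJ)/def2-SVP in eight of ten or more of these steps. For this step the sum is 49.6 kcal/mol and the barrier at B3LYP-D3(BJ)/def2-SVP 50.7 kcal/mol: 1.1 kcal/mol apart, outside the allowance; with nothing added the two barriers lie 0.6 kcal/mol apart; this step is one of the 30 steps counted.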